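Question: how does the sulfur of `C[S-:7]` displace chloride from `C[CH:2](C)[Cl:6]`, what does the transition state look like, and how high is the barrier?

Start with the drawn structures. S7 carries a formal negative charge and one methyl group. C2 carries two methyl groups, one hydrogen and Cl6. In the product S7 is bonded to C2 and Cl6 has left as a free anion. The whole reaction is `C[S-:7].C[CH:2](C)[Cl:6]>>C[S:7][CH:2](C)C.[Cl-:6]`. The bond S7-C2 forms and the bond C2-Cl6 breaks. For the names used below, partner A is `C[S-:7]`, which bears S7, and partner B is `C[CH:2](C)[Cl:6]`, which bears C2 and Cl6.

What would one expect from the structures alone? The forecaster reasoned that the two methyl groups on the reacting carbon should make the climb harder than at a primary carbon. It reasoned that a soft, polarizable sulfur anion and a good leaving group should keep the climb within reach. The forecaster thought that a polar aprotic medium would not tie down the anion. For the geometry, the forecaster expected the new bond to sulfur to stand above its final length at the saddle point, and it expected the bond to chlorine to be stretched as well. The forecaster argued that overlap between sulfur and carbon should fall off slowly with distance, so that the breaking bond should have changed by the greater fraction.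

Now the optimised saddle point, which shows S7-C2 at 2.88 Å and C2-Cl6 at 2.39 Å at the transition state. On the forming bond, the forecast of 2.45 Å for S7-C2 was 0.43 Å too short. The forecast of 2.40 Å for C2-Cl6 was 0.01 Å too long, which counts as a hit. For reference, the path ends with S7-C2 measuring 1.85 Å at the product end of the path and starts with C2-Cl6 measuring 1.87 Å at the reactant end of the path.

How far has each bond come? A convention is needed here: the charges are IAO charges and the bond orders are of Wiberg's kind, in the IAO basis, at B3LYP-D3(BJ)/ma-def2-SVP (with p functions on hydrogen). In the calculation, S7-C2 has covered 26% of the way to its product bond order at the transition state, and C2-Cl6 has covered 52% of the way to its product bond order. As to which of the two bonds has changed further, the blind forecast that C2-Cl6 would be further along than S7-C2 at the transition state has the numbers leaning in its favour: they put C2-Cl6 ahead, though not by enough on every measure for a firm call. Regarding the place of the transition state between the two ends, the saddle point is early, and the path has a single stage.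

Which partner hands over electrons? The charge count says that partner A has given up 0.22 e of charge at the transition state. On the atoms this appears as -0.89 e on S7 at the reactant end of the path against -0.70 e on S7 at the transition state. The leaving atom has -0.23 e on Cl6 at the reactant end of the path and -0.66 e on Cl6 at the transition state.

How high is the climb? The convention comes before the value: energies are given in electronic energy at ωB97X-D/def2-TZVP//B3LYP-D3(BJ)/ma-def2-SVP (with p functions on hydrogen) in a conductor-like polarizable continuum model of acetonitrile, unless something else is named, and a barrier is counted from the complex of the two partners; the geometries were optimised in that medium too. The computed result is a barrier of 19.8 kcal/mol in electronic energy above the complex of the two partners at ωB97X-D/def2-TZVP//B3LYP-D3(BJ)/ma-def2-SVP (with p functions on hydrogen) in a conductor-like polarizable continuum model of acetonitrile. Concerning this height, the blind forecast of 16.0 kcal/mol for the barrier in electronic energy above the complex of the two partners at ωB97X-D/def2-TZVP//B3LYP-D3(BJ)/ma-def2-SVP (with p functions on hydrogen) in a conductor-like polarizable continuum model of acetonitrile was 3.8 kcal/mol too low.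

What does it cost to bend each partner into shape? Here the electronic distortion energy of partner B at B3LYP-D3(BJ)/ma-def2-SVP (with p functions on hydrogen) in a conductor-like polarizable continuum model of acetonitrile, 15.9 kcal/mol, is larger than that of partner A, 0.0 kcal/mol.

Where does the step end? The calculation finds a reaction energy of -31.5 kcal/mol in electronic energy between the minima at the two ends of the path at ωB97X-D/def2-TZVP//B3LYP-D3(BJ)/ma-def2-SVP (with p functions on hydrogen) in a conductor-like polarizable continuum model of acetonitrile.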